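The question: for the step `COC(=O)[CH-:5][S@+:9](C)[CH2:7][C:3](C(F)(F)F)=[CH2:8]>>COC(=O)[C@H:5]([CH2:8][C:3](C(F)(F)F)=[CH2:7])[S:9]C`, how high is the barrier, and what does "the barrier" stand for once the kind of energy, the level of theory and the medium are varied?

The bond C8-C5 forms and the bond C7-S9 breaks. In the reactant, C5 carries the formal negative charge and the ester group, and it is bonded to S9, which carries the formal positive charge and a methyl group. C7 is the methylene that links S9 to C3, C3 bears the trifluoromethyl group, and C8 is the methylene end of the double bond. The drawing also moves that double bond: C8-C3 drops to a single bond and C3-C7 rises to a double bond. In the product, S9 remains on C5, and both formal charges are gone. The step drawn here, read from left to right, is a [2,3]-sigmatropic rearrangement of an allylic sulfonium or ammonium ylide.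

How high does the saddle point between these two structures lie, and how does its height depend on what is counted? The level is ωB97M-V/def2-TZVP//B3LYP-D3(BJ)/def2-SVP in the gas phase and the energies are given in electronic energy, unless something else is named; a barrier is counted from the reactant at its lowest located minimum. For this saddle point the calculation gives a barrier of 12.8 kcal/mol in electronic energy above the reactant at its lowest located minimum at ωB97M-V/def2-TZVP//B3LYP-D3(BJ)/def2-SVP in the gas phase.

Now the kinds of energy, one after the other. Zero-point energy comes in first, and the climb stands at a barrier of 11.9 kcal/mol in electronic energy with zero-point energy above the reactant at its lowest located minimum at ωB97M-V/def2-TZVP//B3LYP-D3(BJ)/def2-SVP in the gas phase. Beside it, going from electronic energy to electronic energy with zero-point energy at B3LYP-D3(BJ)/def2-SVP in the gas phase moves the barrier, counted from the reactant at its lowest located minimum, by 0.9 kcal/mol, which counts as about the same. For the enthalpy, the step has a barrier of 11.7 kcal/mol in enthalpy above the reactant at its lowest located minimum at ωB97M-V/def2-TZVP//B3LYP-D3(BJ)/def2-SVP in the gas phase. In the same comparison, going from electronic energy to enthalpy at B3LYP-D3(BJ)/def2-SVP in the gas phase lowers the barrier, counted from the reactant at its lowest located minimum, by 1.1 kcal/mol. The free energy comes next, with a barrier of 12.1 kcal/mol in free energy (harmonic, 1 atm) above the reactant at its lowest located minimum at ωB97M-V/def2-TZVP//B3LYP-D3(BJ)/def2-SVP in the gas phase. Beside it, going from electronic energy to free energy (harmonic, 1 atm) at B3LYP-D3(BJ)/def2-SVP in the gas phase moves the barrier, counted from the reactant at its lowest located minimum, by 0.7 kcal/mol, which counts as about the same. A treatment of the low modes then leads to a barrier of 12.1 kcal/mol in free energy (low modes after Grimme, 1 atm) above the reactant at its lowest located minimum at ωB97M-V/def2-TZVP//B3LYP-D3(BJ)/def2-SVP in the gas phase.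

The standard state of a free energy for dissolved species is the reference concentration to which each species is referred, where a gas is referred to a reference pressure. On that footing the step has a barrier of 12.1 kcal/mol in free energy (harmonic, 1 M) above the reactant at its lowest located minimum at ωB97M-V/def2-TZVP//B3LYP-D3(BJ)/def2-SVP in the gas phase. With the low modes treated as before, it has a barrier of 12.1 kcal/mol in free energy (low modes after Grimme, 1 M) above the reactant at its lowest located minimum at ωB97M-V/def2-TZVP//B3LYP-D3(BJ)/def2-SVP in the gas phase. In the matching comparison, going from electronic energy to free energy (low modes after Grimme, 1 M) at B3LYP-D3(BJ)/def2-SVP in the gas phase moves the barrier, counted from the reactant at its lowest located minimum, by 0.7 kcal/mol, which counts as about the same.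

What do other levels of theory make of the same structures? In the calculation, on the geometries optimised at B3LYP-D3(BJ)/def2-SVP, the saddle point's and those of the minima on both sides, the barrier in electronic energy above the reactant at its lowest located minimum in the gas phase comes to 6.5 kcal/mol at B3LYP-D3(BJ)/def2-SVP, 7.1 kcal/mol at B3LYP/6-31G(d), 8.2 kcal/mol at B3LYP-D3(BJ)/def2-TZVP, 12.1 kcal/mol at M06-2X/def2-TZVP and 12.8 kcal/mol at ωB97M-V/def2-TZVP. Taken one at a time, going from B3LYP-D3(BJ)/def2-SVP to B3LYP/6-31G(d)//B3LYP-D3(BJ)/def2-SVP, in electronic energy in the gas phase, moves the barrier, counted from the reactant at its lowest located minimum, by 0.6 kcal/mol, which counts as about the same. Next, going from B3LYP-D3(BJ)/def2-SVP to B3LYP-D3(BJ)/def2-TZVP//B3LYP-D3(BJ)/def2-SVP, in electronic energy in the gas phase, raises the barrier, counted from the reactant at its lowest located minimum, by 1.7 kcal/mol. Then, going from B3LYP-D3(BJ)/def2-SVP to M06-2X/def2-TZVP//B3LYP-D3(BJ)/def2-SVP, in electronic energy in the gas phase, raises the barrier, counted from the reactant at its lowest located minimum, by 5.6 kcal/mol.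

What remains is the medium: how far does a continuum around the reactant and the saddle point move the barrier? For the first solvent, going from the gas phase to a conductor-like polarizable continuum model of toluene at B3LYP-D3(BJ)/def2-SVP, in electronic energy, moves the barrier, counted from the reactant at its lowest located minimum, by 0.3 kcal/mol, which counts as about the same. For the other solvent, going from the gas phase to a conductor-like polarizable continuum model of acetonitrile at B3LYP-D3(BJ)/def2-SVP, in electronic energy, moves the barrier, counted from the reactant at its lowest located minimum, by 0.6 kcal/mol, which counts as about the same. With its second model, going from the gas phase to the SMD (solvation model based on density) continuum model of acetonitrile at B3LYP-D3(BJ)/def2-SVP, in electronic energy, lowers the barrier, counted from the reactant at its lowest located minimum, by 1.2 kcal/mol.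

Where does the step lead? The step has a reaction energy in electronic energy between the minima at the two ends of the path at B3LYP-D3(BJ)/def2-SVP in the gas phase that comes to -41.3 kcal/mol. It also has a reaction energy in electronic energy between the minima at the two ends of the path at ωB97M-V/def2-TZVP//B3LYP-D3(BJ)/def2-SVP in the gas phase that comes to -40.4 kcal/mol.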